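`C=C/[CH:2]=[N+:3](\C)[CH2-:9].C/[CH:7]=[CH:8]\CC#N`

What does swapping the ethyl group on C2 for a vinyl group do to the barrier and to the transition state of this ring closure?

Let us take it from the drawing. The vinyl member, as drawn, is `C=C/[CH:2]=[N+:3](\C)[CH2-:9].C/[CH:7]=[CH:8]\CC#N>>C=C[C@H:2]1[N:3](C)[CH2:9][C@@H:8](CC#N)[C@H:7]1C`. The ethyl member starts from `[CH2-:9]/[N+:3](C)=[CH:2]/CC` in place of `C=C/[CH:2]=[N+:3](/[CH2-:9])C`, and its partner `C/[CH:7]=[CH:8]\CC#N` stays the same. In the dipole, C2 and C9 are the two ends, joined through N3, which carries a methyl group. C2 bears the group that varies, and C9 is a methylene end. On the alkene, C7 bears a methyl group and C8 a cyanomethyl group. Two bonds form, C2-C7 and C9-C8, and a ring of five atoms closes. C2-N3 and C7-C8 each drop to a single bond. The one change in the pair sits directly on C2, an atom that gains a bond.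

The forecaster reasoned that the vinyl group would extend the dipole into a longer conjugated chain and stabilize the separated molecule. It reasoned that this conjugation would be partly lost when C2 pyramidalized, with the price appearing in the barrier. It thought the ethyl group would give up nothing of this kind. It expected the plain alkene to offer no strong acceptor in return. The forecaster expected the ethyl member to have the lower barrier, and it guessed a figure for the gap between the two.

Unless something else is named, an energy here is an electronic energy at ωB97M-V/def2-TZVP on geometries from B3LYP-D3(BJ)/def2-SVP in the gas phase and a barrier is counted from the separated molecules. The blind forecast that the ethyl member would have the lower barrier holds: the barrier in electronic energy above the separated molecules at ωB97M-V/def2-TZVP//B3LYP-D3(BJ)/def2-SVP in the gas phase for the ethyl member, -4.6 kcal/mol, is lower than that for the vinyl member, -1.1 kcal/mol. As for the size of the gap, the blind forecast of 1.5 kcal/mol for the gap by which the ethyl member would lie below the other, both barriers taken in electronic energy above the separated molecules at ωB97M-V/def2-TZVP//B3LYP-D3(BJ)/def2-SVP in the gas phase, came out 2.0 kcal/mol too small, which counts as a hit. In the calculation, the barrier in electronic energy above the separated molecules at ωB97M-V/def2-TZVP//B3LYP-D3(BJ)/def2-SVP in the gas phase of the vinyl member lies 3.5 kcal/mol above that of the ethyl member.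

Now to the two transition states. By bond order is meant the Wiberg bond order in the IAO basis, by charge the IAO charge, at B3LYP-D3(BJ)/def2-SVP. The varied group sits on C2. The bond to look at next is C2-C7: C2-C7 at the transition state of the vinyl member, 2.43 Å, is shorter than that bond at the transition state of the ethyl member, 2.49 Å. At the other end of the dipole stands C9-C8: C9-C8 at the transition state of the ethyl member, 2.54 Å, is longer than that bond at the transition state of the vinyl member, 2.34 Å. On how evenly the two bonds change, at the transition state of the ethyl member, C2-C7 and C9-C8 are about equally far along, and C9-C8 and C2-C7 are about equally far along at the transition state of the vinyl member. On the position of the saddle point along the path, the transition state is early in both members.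

The step ends in `C=C[C@@H]1[C@H](C)[C@H](CC#N)CN1C` or, for the ethyl member, `CC[C@@H]1[C@H](C)[C@H](CC#N)CN1C`, and for these two products the reaction energy in electronic energy between the separate, relaxed molecules of the two sides at ωB97M-V/def2-TZVP//B3LYP-D3(BJ)/def2-SVP in the gas phase for the ethyl member, -78.5 kcal/mol, is lower than that for the vinyl member, -70.0 kcal/mol.

Now the charges on the reacting atoms. On the alkene side, the two members are about the same in the charge on C7 and the charge on C8, all at the transition state. At the methylene end of the dipole, the charge on C9 at the transition state of the vinyl member, -0.26 e, is more positive than that at the transition state of the ethyl member, -0.32 e.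

Does the charge on C9 go along with the barrier in this pair?

In this pair the lower barrier in electronic energy above the separated molecules at ωB97M-V/def2-TZVP//B3LYP-D3(BJ)/def2-SVP in the gas phase goes with the more negative charge on C9 at the transition state.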